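`CC(C)CS(=O)(=O)[N:3]=[S@:2](C)[CH2:1][CH:4]=[CH2:9]`

S2 carries a methyl group and the methylene carbon C1, and a double bond ties it to N3. N3 bears the sulfonyl group with its isobutyl chain. C1 is joined to C4, and C4 is joined by a double bond to the terminal methylene C9. The step is drawn as `CC(C)CS(=O)(=O)[N:3]=[S@:2](C)[CH2:1][CH:4]=[CH2:9]>>CC(C)CS(=O)(=O)[N:3]([CH2:9][CH:4]=[CH2:1])[S:2]C`.

The step drawn here, read from left to right, is a [2,3] rearrangement of an allyl sulfilimine to an N-allyl sulfenamide.

Which bonds change? Read from the drawing, C9-N3 forms and C1-S2 breaks. C4-C1 rises to a double bond, and C9-C4 and S2-N3 each drop to a single bond. On the right-hand side N3 carries C9, S2 and the sulfonyl group, and S2 keeps its methyl group.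

What can be foreseen from the structures alone? The forecaster reasoned that the step would pass through a single transition state in one stage, with no intermediate. The forecaster argued that the reaction should be clearly exothermic, so the transition state should lie early. It expected the weak, polarised C1-S2 bond to stretch first, with bond breaking running ahead of bond forming. The forecaster reasoned that the sulfonyl group would make N3 less nucleophilic toward C9, which should raise the barrier somewhat. The forecaster guessed a figure for that barrier as well.

From here the calculation takes over, and the path can be followed from its reactant end. The level is B3LYP-D3(BJ)/def2-SVP in the gas phase, the energies are given in electronic energy and a barrier is counted from the minimum at the reactant end of the path, unless something else is named. Bond orders are Wiberg bond orders in the IAO basis.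

How many stages does the path have? The blind forecast that the path would run in one stage holds: the path has a single stage.

C9-N3 and C1-S2 are the bonds to look at: at 2% of the stretch of the path in which the bonds change, the electronic energy at B3LYP-D3(BJ)/def2-SVP in the gas phase is 3.2 kcal/mol above the minimum at the reactant end of the path, with C9-N3 at 2.78 Å (bond order 0.06), C1-S2 at 1.95 Å (0.75).

Where does the transition state lie? The transition state comes at 42% of the stretch of the path in which the bonds change. As for its character, the blind forecast that the transition state would be early does not hold: judged by how far the bond changes have come at the transition state, 40% on average (under 40% early, over 60% late), the transition state is central; the per cent of the stretch says where it lies on the way, which is another measure.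

Which of C1-S2 and C9-N3 moves first? The blind forecast that C1-S2 would change before C9-N3 along the path holds: along the path C1-S2 changes before C9-N3. On the progress of each bond, C1-S2 has made half of its change by 40% of the stretch of the path in which the bonds change, and C9-N3 has made half of its change by 61% of that stretch.

How high is the barrier? The calculation gives an 18.8 kcal/mol barrier at ωB97M-V/def2-TZVP//B3LYP-D3(BJ)/def2-SVP in the gas phase, in electronic energy, above the minimum at the reactant end of the path. Beside it stands a 9.0 kcal/mol barrier at B3LYP-D3(BJ)/def2-SVP in the gas phase, in electronic energy, above the minimum at the reactant end of the path. The blind forecast of 19.0 kcal/mol for the barrier in electronic energy above the minimum at the reactant end of the path at B3LYP-D3(BJ)/def2-SVP in the gas phase proved 10.0 kcal/mol too high.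

Where do C9-N3 and C1-S2 stand towards the close of the stretch? At 99% of the stretch of the path in which the bonds change, the electronic energy at B3LYP-D3(BJ)/def2-SVP in the gas phase is 8.8 kcal/mol below the minimum at the reactant end of the path, with C9-N3 at 1.55 Å (bond order 0.91), C1-S2 at 2.86 Å (0.04).

The point at 99% of that stretch is not the path's end: its energy stands 14.2 kcal/mol above the minimum at the product end of the path. For the whole step the calculation finds a -23.0 kcal/mol reaction energy at B3LYP-D3(BJ)/def2-SVP in the gas phase, in electronic energy, between the minima at the two ends of the path. A basis as small as def2-SVP describes oxidised sulfur poorly. B3LYP-D3(BJ)/def2-SVP puts this step's reaction energy too low: on the same geometries ωB97M-V/def2-TZVP gives -15.4 kcal/mol.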